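Which bonds change in the step `F[B-:2](F)([CH2:7][CH:5]=[CH2:8])[N+:1](Cc1ccccc1Cl)=[CH2:3]>>F[B:2](F)[N:1](Cc1ccccc1Cl)[CH2:3][CH2:8][CH:5]=[CH2:7]`, what correction does its barrier take, and what margin belongs on a further step?

The ring of atoms in which the bonds change has six members at the saddle point, B2, N1, C3, C8, C5 and C7, arranged in a boat. As drawn, from left to right, this step is a transfer of the allyl group from boron to the imine carbon within the adduct of an allylborane with an imine, over a ring of six, giving an aminoborane.

The reactant `[CH2:8]=[CH:5][CH2:7][B-:2](F)(F)[N+:1](=[CH2:3])Cc1ccccc1Cl` has a single bond between B2 and N1. B2 carries a formal negative charge and bears two fluorine atoms as well as the allyl group, which is attached through its methylene carbon C7. Along the allyl group, C7 is singly bonded to the methine carbon C5, and C5 is doubly bonded to the terminal methylene carbon C8. N1 carries a formal positive charge, bears an ortho-chlorobenzyl group and is doubly bonded to C3, a methylene carbon with two hydrogens and no other substituent.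

One bond forms and one breaks. C8-C3 forms, joining the terminal carbon of the allyl group to the imine carbon. C7-B2 breaks, which detaches the allyl group from boron. Within the allyl group, C5-C7 rises to a double bond and C8-C5 drops to a single bond. N1-C3 also drops to a single bond.

The product `[CH2:7]=[CH:5][CH2:8][CH2:3][N:1](Cc1ccccc1Cl)[B:2](F)F` carries no formal charge. C7 is now a terminal methylene carbon, and C8 is a methylene carbon between C3 and C5. B2 now has three neighbours, the two fluorine atoms and N1.

Harmonic frequencies, geometries and energies all come from B3LYP-D3(BJ)/def2-SVP; an ideal gas, 1 atm, 298.15 K; both barriers are heights above the reactant at its lowest located minimum; throughout this class one molecule passes through the saddle point. A Gibbs free energy of activation adds to the electronic barrier the changes in zero-point energy, thermal enthalpy and, times minus the temperature, entropy. This step's barrier goes from 11.3 kcal/mol in electronic energy to 13.0 kcal/mol in free energy: by +1.7 kcal/mol. 192 of this class's steps give a median correction of +1.6 kcal/mol; their middle four fifths span +1.0 kcal/mol to +2.4 kcal/mol; the step told here lies inside that range. A margin of 0.8 kcal/mol around the electronic barrier plus 1.6 kcal/mol took in at least four in five of these steps: keep it for a further step. This step's own sum, 12.9 kcal/mol, misses the computed 13.0 kcal/mol by 0.1 kcal/mol: inside the margin.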